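A: Start with the bonds in `[CH3:8][CH2:2][O:6][CH:9]=[CH2:3]`. C3-H8 forms. C8-H8 breaks, and C2-O6 breaks as well. The hydrogen H8 leaves the methyl carbon of the ethyl group and ends on the terminal carbon of the vinyl group.

B: And the pi bonds move along with that?

A: Yes. C2-C8 rises to a double bond, C9-O6 rises to a double bond, and C9-C3 drops to a single bond. The fragments are `C=C` and `CC=O`.

B: Count the atoms that take part.

A: H8, C8, C2, O6, C9 and C3. At the saddle point the reacting atoms form a ring of six.

B: Three bonds are made or broken and three change their order, all in the same step. How high is the barrier, and how does that number move when the functional and the basis set are exchanged while the structures are kept?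

A: A convention comes before any energy: barriers are counted from the minimum at the reactant end of the path; unless something else is named they are given in electronic energy, in the gas phase, at B3LYP-D3(BJ)/def2-SVP. For the geometry's own level the calculation gives a 44.8 kcal/mol barrier in electronic energy above the minimum at the reactant end of the path at B3LYP-D3(BJ)/def2-SVP in the gas phase.

B: And the energy between the two ends?

A: There the calculation gives a reaction energy of 7.6 kcal/mol in electronic energy between the minima at the two ends of the path at B3LYP-D3(BJ)/def2-SVP in the gas phase.

B: Now take away the dispersion correction and leave functional and basis set alone. What comes out?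

A: The calculation gives a 46.2 kcal/mol barrier in electronic energy above the minimum at the reactant end of the path at B3LYP/def2-SVP//B3LYP-D3(BJ)/def2-SVP in the gas phase. Stated as a shift, going from B3LYP-D3(BJ)/def2-SVP to B3LYP/def2-SVP//B3LYP-D3(BJ)/def2-SVP, in electronic energy in the gas phase, raises the barrier, counted from the minimum at the reactant end of the path, by 1.4 kcal/mol.

B: Next, another functional, and a triple-zeta basis set with it.

A: The calculation gives a 51.1 kcal/mol barrier in electronic energy above the minimum at the reactant end of the path at M06-2X/def2-TZVP//B3LYP-D3(BJ)/def2-SVP in the gas phase. Against the geometry's own level, going from B3LYP-D3(BJ)/def2-SVP to M06-2X/def2-TZVP//B3LYP-D3(BJ)/def2-SVP, in electronic energy in the gas phase, raises the barrier, counted from the minimum at the reactant end of the path, by 6.3 kcal/mol.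

B: What is the reaction energy there?

A: The calculation gives a reaction energy of 9.1 kcal/mol in electronic energy between the minima at the two ends of the path at M06-2X/def2-TZVP//B3LYP-D3(BJ)/def2-SVP in the gas phase.

B: Then the remaining functional, in the same basis set.

A: The calculation gives a 49.9 kcal/mol barrier in electronic energy above the minimum at the reactant end of the path at ωB97M-V/def2-TZVP//B3LYP-D3(BJ)/def2-SVP in the gas phase, and beside it stands a reaction energy of 6.7 kcal/mol in electronic energy between the minima at the two ends of the path at ωB97M-V/def2-TZVP//B3LYP-D3(BJ)/def2-SVP in the gas phase.

B: And its shift?

A: By the calculation, going from B3LYP-D3(BJ)/def2-SVP to ωB97M-V/def2-TZVP//B3LYP-D3(BJ)/def2-SVP, in electronic energy in the gas phase, raises the barrier, counted from the minimum at the reactant end of the path, by 5.1 kcal/mol.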